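The question: for the step `C1CC1/[CH:4]=[CH:6]/[CH:5]=[CH2:1].N#C[C:9](C#N)=[CH2:8]>>N#C[C:9]1(C#N)[CH2:1][CH:5]=[CH:6][C@@H:4](C2CC2)[CH2:8]1`, how high is the barrier, and how far does that number differ from one level of theory to another?

Two bonds have to be made, C1-C9 and C4-C8. In `[CH2:1]=[CH:5]/[CH:6]=[CH:4]/C1CC1`, C1 is the terminal methylene carbon and C4 is the carbon that bears the cyclopropyl ring. In `[CH2:8]=[C:9](C#N)C#N`, C8 is the methylene carbon and C9 bears both cyano groups. The bonds C1-C5, C6-C4 and C9-C8 are drawn double on the left, and each drops to a single bond. C5-C6 rises to a double bond. The product `N#C[C:9]1(C#N)[CH2:1][CH:5]=[CH:6][C@@H:4](C2CC2)[CH2:8]1` has a six-membered ring, with C9, C1, C5, C6, C4 and C8 in that order around it. As drawn, from left to right, this step is a Diels-Alder reaction.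

At the saddle point the reacting atoms form a ring of six atoms. That saddle point and the minima on both sides were optimised at B3LYP-D3(BJ)/def2-SVP, the geometry's own level. Every other level is a single point on those geometries. Two things stay open. How high is the barrier at each level? And what does going from the geometry's own level to another one do to that number? Before any number, the convention: unless something else is named, barriers are counted from the separated molecules and given in electronic energy, in the gas phase, at B3LYP-D3(BJ)/def2-SVP.

The shifts come first, one level at a time. First in line stands B3LYP/def2-SVP. In the calculation, going from B3LYP-D3(BJ)/def2-SVP to B3LYP/def2-SVP//B3LYP-D3(BJ)/def2-SVP, in electronic energy in the gas phase, raises the barrier, counted from the separated molecules, by 10.5 kcal/mol. Next in line stands B3LYP/6-31G(d), with another basis set. Here going from B3LYP-D3(BJ)/def2-SVP to B3LYP/6-31G(d)//B3LYP-D3(BJ)/def2-SVP, in electronic energy in the gas phase, raises the barrier, counted from the separated molecules, by 9.5 kcal/mol (this shift includes the effect of dropping the dispersion correction). Two other functionals remain, M06-2X/6-311+G(d,p) and ωB97X-D/6-311+G(d,p), and they share one basis set. For the former, going from B3LYP-D3(BJ)/def2-SVP to M06-2X/6-311+G(d,p)//B3LYP-D3(BJ)/def2-SVP, in electronic energy in the gas phase, raises the barrier, counted from the separated molecules, by 2.8 kcal/mol. For the latter, going from B3LYP-D3(BJ)/def2-SVP to ωB97X-D/6-311+G(d,p)//B3LYP-D3(BJ)/def2-SVP, in electronic energy in the gas phase, raises the barrier, counted from the separated molecules, by 4.1 kcal/mol.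

Now the barriers themselves, in the same order. The starting number for the step is an 8.0 kcal/mol barrier at B3LYP-D3(BJ)/def2-SVP in the gas phase, in electronic energy, above the separated molecules. The first single point gives an 18.5 kcal/mol barrier at B3LYP/def2-SVP//B3LYP-D3(BJ)/def2-SVP in the gas phase, in electronic energy, above the separated molecules. The second gives a 17.5 kcal/mol barrier at B3LYP/6-31G(d)//B3LYP-D3(BJ)/def2-SVP in the gas phase, in electronic energy, above the separated molecules. Another single point belongs beside these two, with a 7.0 kcal/mol barrier at B3LYP-D3(BJ)/6-31G(d)//B3LYP-D3(BJ)/def2-SVP in the gas phase, in electronic energy, above the separated molecules as its number. Then comes a 10.8 kcal/mol barrier at M06-2X/6-311+G(d,p)//B3LYP-D3(BJ)/def2-SVP in the gas phase, in electronic energy, above the separated molecules. The last entry is a 12.1 kcal/mol barrier at ωB97X-D/6-311+G(d,p)//B3LYP-D3(BJ)/def2-SVP in the gas phase, in electronic energy, above the separated molecules.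

What remains is the energy of the whole step, from the two molecules on the left to the ring on the right. The starting number here is a -41.7 kcal/mol reaction energy at B3LYP-D3(BJ)/def2-SVP in the gas phase, in electronic energy, between the separate, relaxed molecules of the two sides. The first single point gives a -31.7 kcal/mol reaction energy at B3LYP/def2-SVP//B3LYP-D3(BJ)/def2-SVP in the gas phase, in electronic energy, between the separate, relaxed molecules of the two sides. The second gives a -31.9 kcal/mol reaction energy at B3LYP/6-31G(d)//B3LYP-D3(BJ)/def2-SVP in the gas phase, in electronic energy, between the separate, relaxed molecules of the two sides. Beside them stands a -41.9 kcal/mol reaction energy at B3LYP-D3(BJ)/6-31G(d)//B3LYP-D3(BJ)/def2-SVP in the gas phase, in electronic energy, between the separate, relaxed molecules of the two sides. Then comes a -46.3 kcal/mol reaction energy at M06-2X/6-311+G(d,p)//B3LYP-D3(BJ)/def2-SVP in the gas phase, in electronic energy, between the separate, relaxed molecules of the two sides. The last entry is a -46.7 kcal/mol reaction energy at ωB97X-D/6-311+G(d,p)//B3LYP-D3(BJ)/def2-SVP in the gas phase, in electronic energy, between the separate, relaxed molecules of the two sides.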